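`C[C:9]#[N+:6][N-:5]c1ccc(F)cc1.C1C[C:4](=[O:8])C1`

Five atoms, C9, N6, N5, C4 and O8, make up the ring in which the bonds change, and the reaction as drawn is `C[C:9]#[N+:6][N-:5]c1ccc(F)cc1.C1C[C:4](=[O:8])C1>>C[C:9]1=[N:6][N:5](c2ccc(F)cc2)[C:4]2(CCC2)[O:8]1`. As drawn, from left to right, this step is a 1,3-dipolar cycloaddition of a nitrile imine to a carbonyl group. Partner A is `C[C:9]#[N+:6][N-:5]c1ccc(F)cc1`, which bears N5, N6 and C9, and partner B is `[O:8]=[C:4]1CCC1`, which bears C4 and O8.

Start with the drawing. Two bonds have to form, C9-O8 and N5-C4. O8-C4 drops to a single bond, and C9-N6 is drawn triple on the left and double on the right. On the left N5 has a formal negative charge and N6 a formal positive one; the product drawing shows neither charge. C9 carries a methyl group and N5 carries the fluorinated benzene ring. C4 sits in a four-membered carbon ring, and in the product it belongs to both rings.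

How close have the new partners in bonding come at the transition state, and which of the two new bonds has come further? The optimised structure has C9-O8 at 2.01 Å and N5-C4 at 2.25 Å at the transition state. The product end of the path has C9-O8 measuring 1.36 Å at the product end of the path and N5-C4 measuring 1.46 Å. Charges are IAO charges and bond orders are Wiberg bond orders in the IAO basis, at B3LYP-D3(BJ)/def2-SVP. C9-O8 has covered 26% of the way to its product bond order at the transition state, and N5-C4 has covered 28% of the way to its product bond order. N5-C4 and C9-O8 are about equally far along at the transition state.

What has happened to the bonds already present in the drawing? The same structure has a C9-N6 bond order of 2.16 at the transition state, an O8-C4 bond order of 1.58 and an N6-N5 bond order of 1.26. The transition state is early, and along the path the bonds change in one stage.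

Which partner gives electrons to the other? Partner A has given up 0.11 e of charge at the transition state, and partner B has taken up 0.11 e of charge at the transition state. On the orbital side, the gap from the HOMO of partner A to the LUMO of partner B at B3LYP-D3(BJ)/def2-SVP, 4.7 eV, is smaller than the gap from the HOMO of partner B to the LUMO of partner A at B3LYP-D3(BJ)/def2-SVP, 5.7 eV.

What does it cost to bend each partner into shape? Energies come in here. The setting, unless another is named: free energy (low modes after Grimme, 1 atm), ωB97M-V/def2-TZVP//B3LYP-D3(BJ)/def2-SVP, the gas phase, with a barrier measured from the separated molecules. The electronic distortion energy of partner A at B3LYP-D3(BJ)/def2-SVP in the gas phase, 16.8 kcal/mol, is larger than that of partner B, 6.3 kcal/mol. Between the bent partners the calculation finds an electronic interaction energy of -22.1 kcal/mol between the two distorted partners at the transition state at B3LYP-D3(BJ)/def2-SVP in the gas phase.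

How high is the climb? The calculation gives an 18.1 kcal/mol barrier in free energy (low modes after Grimme, 1 atm) above the separated molecules at ωB97M-V/def2-TZVP//B3LYP-D3(BJ)/def2-SVP in the gas phase. And where does the step end? It ends with a reaction energy that comes to -35.6 kcal/mol in free energy (low modes after Grimme, 1 atm) between the separate, relaxed molecules of the two sides at ωB97M-V/def2-TZVP//B3LYP-D3(BJ)/def2-SVP in the gas phase.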